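Question: how high is the barrier of the step below, and how far does that number differ from one level of theory to the next on a single set of optimised structures?

The step as drawn is `C[C:7]#[N+:9][CH-:10]/[C:3](C)=[C:5](/C1CCC1)[CH3:8]>>C/[CH:7]=[N:9]/[CH:10]=[C:3](/C)[C:5](C1CCC1)=[CH2:8]`. On the left, C7 carries a methyl group and a triple bond to N9, which bears the positive formal charge. N9 is bonded to C10, which bears the negative formal charge and one hydrogen. C10 is joined to C3, and C3 carries a methyl group and a double bond to C5. C5 bears a cyclobutyl group, a four-membered ring, and also the methyl carbon C8, which holds H8. The six atoms C8, C5, C3, C10, N9 and C7 are joined in a row, with C8 and C7 at its two ends.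

As drawn, from left to right, this step is a [1,6] shift of hydrogen from a methyl group, cis to the dipole on the far carbon of the vinyl group, to the nitrile carbon of a C-vinyl nitrile ylide, giving a 2-azatriene.

H8-C8 breaks and H8-C7 forms. C8-C5 rises to a double bond, C5-C3 drops to a single bond, C3-C10 rises to a double bond, and N9-C7 drops from a triple to a double bond. On the right, C8 is a methylene end and C7 carries the former H8.

The saddle point and the minima on both sides were optimised at B3LYP-D3(BJ)/def2-SVP, and each other level is a single point on those structures. How high is the barrier, what is the reaction energy, and what do the other levels give for each?

Here the level is B3LYP-D3(BJ)/def2-SVP in the gas phase, energies are told in electronic energy and a barrier is measured from the reactant at its lowest located minimum, save where something else is named. For the structures' own level, the calculation finds a barrier that comes to 12.0 kcal/mol above the reactant at its lowest located minimum, in electronic energy at B3LYP-D3(BJ)/def2-SVP in the gas phase. The step as a whole comes out with a reaction energy that comes to -24.0 kcal/mol between the reactant and the product, each at its lowest located minimum, in electronic energy at B3LYP-D3(BJ)/def2-SVP in the gas phase.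

Now the single points, one level after another. What does B3LYP/6-31G(d) give? Its answer for the saddle point is a barrier that comes to 13.5 kcal/mol above the reactant at its lowest located minimum, in electronic energy at B3LYP/6-31G(d)//B3LYP-D3(BJ)/def2-SVP in the gas phase. For the step as a whole it yields a reaction energy that comes to -24.6 kcal/mol between the reactant and the product, each at its lowest located minimum, in electronic energy at B3LYP/6-31G(d)//B3LYP-D3(BJ)/def2-SVP in the gas phase. Set against the structures' own level, with B3LYP-D3(BJ)/def2-SVP as the reference, B3LYP/6-31G(d)//B3LYP-D3(BJ)/def2-SVP gives a barrier, counted from the reactant at its lowest located minimum, that is 1.5 kcal/mol higher, in electronic energy in the gas phase.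

The remaining level is ωB97X-D/def2-SVP. For the saddle point, this single point yields a barrier that comes to 12.3 kcal/mol above the reactant at its lowest located minimum, in electronic energy at ωB97X-D/def2-SVP//B3LYP-D3(BJ)/def2-SVP in the gas phase. For the step as a whole, the calculation has a reaction energy that comes to -25.7 kcal/mol between the reactant and the product, each at its lowest located minimum, in electronic energy at ωB97X-D/def2-SVP//B3LYP-D3(BJ)/def2-SVP in the gas phase. The shift of this barrier completes the answer: with B3LYP-D3(BJ)/def2-SVP as the reference, ωB97X-D/def2-SVP//B3LYP-D3(BJ)/def2-SVP moves the barrier, counted from the reactant at its lowest located minimum, by no more than 0.3 kcal/mol, in electronic energy in the gas phase: the two values count as about the same.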